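Let us begin with what the forecaster could see and what it could not. It had the structures, the bonds that change, the level, the medium and the question in front of it, and it had no number from the calculation. We write the step on the board as `CO[C:5]1(OC)[N:1]=[N:3][C:8](C#N)(C#N)[O:7]1>>CO[C:5](OC)=[O+:7][C-:8](C#N)C#N.[N:1]#[N:3]`. As drawn, from left to right, this step is a loss of dinitrogen from a 2,5-dihydro-1,3,4-oxadiazole to a short-lived carbonyl ylide.

Read the left side slowly. The ring has five atoms: C5, N1, N3, C8 and O7. N1 and N3 are joined by a double bond, and O7 bridges C5 and C8. C5 carries two methoxy groups, and C8 carries two cyano groups. On the right, N1 and N3 stand alone as dinitrogen, while O7 keeps both of its carbons and bears a formal positive charge, with a formal negative charge on C8. Two bonds break as drawn, C5-N1 and N3-C8. C5-O7 rises to a double bond, and N1-N3 goes from double to triple in the drawing.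

What would someone make of this with only the board to go on? The forecaster expected the cleavage of the two ring bonds to be very unsymmetric. It reasoned that positive charge at C5 should spread onto three oxygen atoms, and that the two cyano groups should take up negative charge at C8. The forecaster thought that the loss of dinitrogen would carry the step strongly downhill, and that the eased charges at both ends would bring the barrier beneath that of the parent ring without these groups. From there the forecaster guessed a figure for the barrier. The forecaster judged the charge at C5 to be the cheaper one to develop. It expected C5-N1 to be the more stretched bond at the saddle point, and it expected N3-C8 to be the less stretched, with the carbanion at C8 as the second event. The forecaster concluded that with one bond largely gone the transition state would be central.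

Now we leave the forecast and turn to the calculation. The path runs in one stage, and the saddle point carries a single imaginary frequency of 260i cm-1. We look at what moves in that mode. C5-N1 makes up 44% of the stretching of the two breaking bonds in the imaginary mode, and N3-C8 makes up 56% of the stretching of the two breaking bonds in the imaginary mode.

Take the bond at C5: the optimised ring has C5-N1 at 1.52 Å at the reactant end of the path, and the saddle point has C5-N1 at 1.70 Å at the transition state. The forecast of 2.25 Å for C5-N1 was 0.55 Å too long. Across the ring, the optimised structure has N3-C8 at 1.58 Å at the reactant end of the path, and the saddle point has N3-C8 at 1.99 Å at the transition state. The forecast of 1.80 Å for N3-C8 was 0.19 Å too short.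

We change rulers now. By bond order is meant the Wiberg bond order in the IAO basis, by charge the IAO charge, at B3LYP-D3(BJ)/def2-SVP. The saddle point has a bond order of 0.61 for C5-N1 at the transition state and a bond order of 0.48 for N3-C8. On the other two bonds in play we find a bond order of 0.98 for C5-O7 and a bond order of 2.34 for N1-N3. Measured against the far end of the path, C5-N1 has covered 29% of the way to its product bond order, and N3-C8 has covered 43% of the way to its product bond order. The two breaking bonds have made 36% of their change in bond order on average. The blind forecast that the transition state would be central does not hold: the transition state is early.

That leaves the energies. What follows is electronic energy with zero-point energy at ωB97M-V/def2-TZVP on geometries from B3LYP-D3(BJ)/def2-SVP in the gas phase wherever nothing else is named, with each barrier counted from the minimum at the reactant end of the path. Across the whole step the balance is a reaction energy in electronic energy with zero-point energy between the minima at the two ends of the path at ωB97M-V/def2-TZVP//B3LYP-D3(BJ)/def2-SVP in the gas phase that comes to -13.9 kcal/mol. And how high is the climb over the saddle point? With the saddle point and the minima on both sides kept as optimised at B3LYP-D3(BJ)/def2-SVP, the barrier in electronic energy with zero-point energy above the minimum at the reactant end of the path in the gas phase comes to 2.1 kcal/mol at B3LYP-D3(BJ)/def2-SVP, 2.9 kcal/mol at B3LYP/6-31G(d), 2.9 kcal/mol at B3LYP-D3(BJ)/6-31G(d), 7.9 kcal/mol at ωB97X-D/def2-SVP and 9.1 kcal/mol at ωB97M-V/def2-TZVP. The blind forecast of 23.0 kcal/mol for the barrier in electronic energy with zero-point energy above the minimum at the reactant end of the path at ωB97M-V/def2-TZVP//B3LYP-D3(BJ)/def2-SVP in the gas phase was 13.9 kcal/mol too high.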